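Student: For `CN(C)C(=O)C[C:3]#[CH:8].C[S:4][OH:2]>>CN(C)C(=O)C[C:3](=[CH2:8])[S@@:4](C)=[O:2]`, how high is the barrier, and how far does that number differ from one level of theory to another?

Tutor: Start with the bonds. C8-H2 forms and C3-S4 forms, while O2-H2 breaks. Read the labels across the arrow: H2 leaves O2 and ends up on C8, the alkyne carbon that already carries one hydrogen. S4 becomes attached to C3, the alkyne carbon that bears the methylene group, and that methylene group in turn bears the carbonyl carbon of the dimethylamide group. C8-C3 is drawn triple on the left and double on the right. The sulfur-oxygen bond stays in place, drawn single on the left and double on the right, and the methyl group stays on S4. The dimethylamide group takes no part in any of these drawn changes.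

The step drawn here, read from left to right, is a syn addition of a sulfenic acid to an alkyne over five centres, giving the vinyl sulfoxide.

That much comes from the drawing alone; the energies do not. The saddle point and the minima on both sides were optimised at B3LYP-D3(BJ)/def2-SVP, and every other level here is a single point on those geometries. Two questions are open. How high is the barrier at the level where the geometries were found? And what number does each of the other levels give for this one saddle point?

Before any energy, the convention: unless something else is named, an energy here is an electronic energy at B3LYP-D3(BJ)/def2-SVP in the gas phase and a barrier is counted from the separated molecules.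

For the climb from the two molecules to the saddle point, the calculation finds a barrier of 6.5 kcal/mol at B3LYP-D3(BJ)/def2-SVP in the gas phase, in electronic energy, above the separated molecules. The whole step, from the two molecules to the product, comes to a reaction energy of -30.7 kcal/mol at B3LYP-D3(BJ)/def2-SVP in the gas phase, in electronic energy, between the separate, relaxed molecules of the two sides.

Now the other levels, one name after another. Next comes B3LYP/def2-SVP, which shares its basis set with the level of the geometries. This single point gives a barrier of 12.9 kcal/mol at B3LYP/def2-SVP//B3LYP-D3(BJ)/def2-SVP in the gas phase, in electronic energy, above the separated molecules. For the whole step it gives a reaction energy of -22.7 kcal/mol at B3LYP/def2-SVP//B3LYP-D3(BJ)/def2-SVP in the gas phase, in electronic energy, between the separate, relaxed molecules of the two sides. With B3LYP-D3(BJ)/def2-SVP as the reference, B3LYP/def2-SVP//B3LYP-D3(BJ)/def2-SVP gives a barrier, counted from the separated molecules, that is 6.4 kcal/mol higher, in electronic energy in the gas phase.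

Keep the basis set and change the name of the functional, and you arrive at ωB97X-D/def2-SVP. Here the calculation has a barrier of 11.5 kcal/mol at ωB97X-D/def2-SVP//B3LYP-D3(BJ)/def2-SVP in the gas phase, in electronic energy, above the separated molecules. The step as a whole stands at a reaction energy of -29.2 kcal/mol at ωB97X-D/def2-SVP//B3LYP-D3(BJ)/def2-SVP in the gas phase, in electronic energy, between the separate, relaxed molecules of the two sides. With B3LYP-D3(BJ)/def2-SVP as the reference, ωB97X-D/def2-SVP//B3LYP-D3(BJ)/def2-SVP gives a barrier, counted from the separated molecules, that is 5.0 kcal/mol higher, in electronic energy in the gas phase.

The remaining name brings another functional and another basis set, ωB97M-V/def2-TZVP. On the same saddle point it yields a barrier of 12.4 kcal/mol at ωB97M-V/def2-TZVP//B3LYP-D3(BJ)/def2-SVP in the gas phase, in electronic energy, above the separated molecules. From the two molecules to the product it yields a reaction energy of -33.3 kcal/mol at ωB97M-V/def2-TZVP//B3LYP-D3(BJ)/def2-SVP in the gas phase, in electronic energy, between the separate, relaxed molecules of the two sides. With B3LYP-D3(BJ)/def2-SVP as the reference, ωB97M-V/def2-TZVP//B3LYP-D3(BJ)/def2-SVP gives a barrier, counted from the separated molecules, that is 5.9 kcal/mol higher, in electronic energy in the gas phase.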